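`COC(=O)C[N:2]=[N+:4]=[N-:5].CO/[CH:1]=[CH:3]/C`

Five atoms make up the ring in which the bonds change in this case: N2, N4 and N5 of the azide, with C1 and C3 of the alkene. The reaction as drawn is `COC(=O)C[N:2]=[N+:4]=[N-:5].CO/[CH:1]=[CH:3]/C>>COC(=O)C[N:2]1[N:4]=[N:5][C@H:1](OC)[C@H:3]1C`. The step drawn here, read from left to right, is a 1,3-dipolar cycloaddition of an azide to an alkene.

The drawing settles several things. The azide is a chain of three nitrogens, N2, N4 and N5, with N4 in the middle. N2 is the nitrogen that carries the methylene group, and that methylene group is joined to the ester group. N5 is the terminal nitrogen of the chain. The alkene offers C1 and C3 as its two doubly bonded carbons: C1 carries the methoxy group and C3 carries the methyl group. Two bonds form, N2-C3 and N5-C1, and they close a new ring. C3-C1 drops to a single bond, and N2-N4 drops to a single bond. N4-N5 is drawn as a double bond on both sides of the arrow. The ester side chain stays on N2 in the product, which is a five-membered ring. What the drawing leaves open is how the two new bonds develop along the path and how high that path climbs.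

Unless something else is named, an energy here is an electronic energy at B3LYP-D3(BJ)/def2-SVP in the gas phase and a barrier is counted from the complex of the two partners. As for the bonds, bond orders are Wiberg bond orders in the IAO basis. The pair to follow is N2-C3 and N5-C1. At 4% of the stretch of the path in which the bonds change, the electronic energy at B3LYP-D3(BJ)/def2-SVP in the gas phase is 13.5 kcal/mol above the complex of the two partners, with N2-C3 at 2.51 Å (bond order 0.06), N5-C1 at 2.59 Å (0.06).

Where on the path does the transition state lie? The transition state is reached at 41% of the stretch of the path in which the bonds change. Which lengths do N2-C3 and N5-C1 have at that point? At 41% of the stretch of the path in which the bonds change, the electronic energy at B3LYP-D3(BJ)/def2-SVP in the gas phase is 22.3 kcal/mol above the complex of the two partners, with N2-C3 at 2.14 Å (bond order 0.32), N5-C1 at 2.19 Å (0.34).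

How high does the transition state stand? The calculation puts the climb at a 22.3 kcal/mol barrier in electronic energy above the complex of the two partners at B3LYP-D3(BJ)/def2-SVP in the gas phase. Beside it, the calculation also has a 26.4 kcal/mol barrier in electronic energy above the complex of the two partners at ωB97M-V/def2-TZVP//B3LYP-D3(BJ)/def2-SVP in the gas phase.

How far have the two forming bonds come at that point? Early or late is judged here by the bond orders: on average the two forming bonds have come 34% of their way at the transition state (early under 40%, late over 60%), which makes it early; the place on the way, in per cent of the stretch, is a second measure. Which of N2-C3 and N5-C1 has come further there? N5-C1 and N2-C3 are about equally far along at the transition state. And over the whole stretch, do the two bonds change one after the other, or side by side? Along the path N5-C1 and N2-C3 change together.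

N2-C3 and N5-C1 remain the bonds to read. At 74% of the stretch of the path in which the bonds change, the electronic energy at B3LYP-D3(BJ)/def2-SVP in the gas phase is 7.6 kcal/mol above the complex of the two partners, with N2-C3 at 1.80 Å (bond order 0.73), N5-C1 at 1.84 Å (0.72). The point at 74% of that stretch is not the path's end: its energy stands 29.6 kcal/mol above the minimum at the product end of the path. Across the step the calculation finds a reaction energy of -22.0 kcal/mol in electronic energy between the minima at the two ends of the path at B3LYP-D3(BJ)/def2-SVP in the gas phase.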